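`C/[C:5](O)=[C:6](\N)[CH2:7][OH:8]`

The bond to be made is C5-O8 and the bond to be broken is C7-O8, in the step `C/[C:5](O)=[C:6](\N)[CH2:7][OH:8]>>C[C:5](O)([OH:8])[C:6](N)=[CH2:7]`. In this step, as in every member of its class, a carbon-oxygen bond forms, a carbon-oxygen bond breaks, a carbon-carbon single bond becomes a double bond and a carbon-carbon double bond becomes a single bond; the members are steps that start from one molecule, all from two public data sets and recomputed here. Membership goes by the changing bonds and by which of them share an atom, not by what else the molecule bears; the largest member has 10 non-hydrogen atoms.

What is the starting molecule? It is an open chain with no ring, and an enol at one end. C5 and C6 share the double bond. C5 bears a methyl group and a hydroxyl group. C6 bears an amino group and is joined to C7, a methylene carbon. O8 is the oxygen of the hydroxyl group on C7.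

How are the two ends of the exchange related? C5 and C7 are both bonded to C6, which stands between them in the chain. O8 starts three bonds away from C5, counted along C7 and C6.

What happens to the carbon skeleton? C5-C6 drops to a single bond, and C7-C6 rises to a double bond.

What do the reacting atoms make at the saddle point? There, C5, C6, C7 and O8 form a ring of four atoms.

What is new in the product? It is a diol: C5 now bears two hydroxyl groups beside its methyl group, and C7 is a methylene end with no oxygen on it.

Geometries from B3LYP-D3(BJ)/def2-SVP; on them electronic energies in the gas phase, barriers from the minimum at the reactant end of the path. -4.9 kcal/mol: by so much this step's barrier moves from M06-2X/def2-TZVP, 69.1 kcal/mol, to ωB97M-V/def2-TZVP, 64.2 kcal/mol. For that change the class's median is -3.6 kcal/mol over 302 steps computed alike; eight of ten lie between -4.7 kcal/mol and -2.9 kcal/mol; this step lies under the lower end of that span. A next step of this class computed alike: its barrier at M06-2X/def2-TZVP plus the class's median, give or take 1.1 kcal/mol, is what to expect at ωB97M-V/def2-TZVP: it held in eight of ten or more of these steps. Left as it stands, this step's 69.1 kcal/mol at M06-2X/def2-TZVP lies 4.9 kcal/mol from its barrier at ωB97M-V/def2-TZVP; the class's median added gives a sum of 65.5 kcal/mol, 1.3 kcal/mol away: outside the allowance. This step belongs to the 302 steps counted.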